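`[CoH:5]<-1(<-[CH2:2]=[CH:3]1CCN/C(=N\[H])NCCCCN)(<-[C-]#[O+])(<-[P:4](C)(c1ccccc1)C)<-[C-]#[O+]`

On both sides of this step Co5 holds the same phosphine and the same carbonyl ligands, and C3 keeps a side chain that carries a guanidine and ends in a primary amine. The step is drawn here: `[CoH:5]<-1(<-[CH2:2]=[CH:3]1CCN/C(=N\[H])NCCCCN)(<-[C-]#[O+])(<-[P:4](C)(c1ccccc1)C)<-[C-]#[O+]>>[Co:5](<-[C-]#[O+])(<-[C-]#[O+])(<-[P:4](C)(c1ccccc1)C)[C@@H:3](CCN/C(NCCCCN)=N\[H])[CH3:2]`. An arrow shows a ligand atom that lends electrons to the metal, and arrows from neighbouring carbons stand for one side-on hold. The ligands on Co5 at the start include dimethylphenylphosphine and two carbon monoxide ligands, and H5 and the alkene of C2 and C3 complete the set. The step is an insertion of an alkene into a cobalt-hydrogen bond that gives the branched alkyl. C2-H5 forms while Co5-H5 and Co5-C2 turn into an agostic contact. The neural network potential OrbMol v2 gave both energies and geometries; OrbMol v2 was fitted to ωB97M-V/def2-TZVPD, and a small network taught at this level on similar steps corrected geometries and energies alike. All three points were computed with paired spins, as a singlet.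

The forecaster was given the structures, the type of step, the method and a remark on the start, and no number. The forecaster read the start as a trigonal bipyramid with H5 and the phosphine at opposite axial sites and the carbonyls and alkene in the equatorial plane, and it reasoned that the alkene had to turn about its bond to the metal before C2 could reach H5, at the cost of some back-donation. It judged that the strong donor opposite H5 weakened Co5-H5 and that the carbonyls kept the alkene electrophilic, both in favour of migration. Against this it weighed the placement of the metal on the substituted carbon C3, where chain and phosphine would crowd each other, and an unsaturated alkyl product held only by a possible agostic contact from the new methyl group. It expected the guanidine and amine of the chain to change little between the minimum and the saddle point. It reasoned that hydride migration on cobalt is usually easy, as the spherical orbital of hydrogen bonds in several directions at once, and it expected a modest barrier, raised somewhat by the turn and the branched placement. It pictured the saddle point as a tight arrangement with the hydrogen still mainly on the metal, Co5-H5 stretched only slightly and C2-H5 still long.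

Barriers count from the starting minimum, in gas-phase electronic energy. This step has a barrier of 10.6 kcal/mol. A single starting conformer stands behind the barrier. On the barrier the forecaster gave 12.0 kcal/mol, which is 1.4 kcal/mol too high. The end minus the start comes to 0.3 kcal/mol, and the two count as level. Co5-H5 passes from 1.46 Å through 1.49 Å at the top to 1.76 Å; the guess for Co5-H5 at the transition state, 1.57 Å, was 0.08 Å too long. C2-H5 is 1.61 Å at the top and 1.16 Å at the finish; for C2-H5 in the transition structure the forecast stood at 1.68 Å, 0.07 Å too long. At the outset Co5-C2 is 2.06 Å, at the top 2.07 Å, at the finish 2.21 Å. At the top Co5-C3 is 2.03 Å, at the finish 1.95 Å; at the outset C3-C2 is 1.40 Å, at the top 1.42 Å, at the finish 1.50 Å. At the top the angle C3-Co5-H5 comes to 83°; at the top the angle Co5-H5-C2 comes to 84°. The alkene starts turned across the bond from Co5 to H5 and has not fully lined up at the transition state. At the start P4 stands opposite H5 on Co5, and at the end it stands beside H5. At the end H5 and C2 are held by Co5 in an agostic contact that is not drawn. The electronic energies include no zero-point energy, and a hydrogen moves in this step. Forms with the ligands rearranged were not computed. No other reactive group of the molecule was tested. This is a single step of the cycle, from a complex taken as already formed. Which carbon ends on cobalt was set by the drawing and not found by the calculation.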